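`Cc1ccc(C[C:1]#[CH:7])cc1.C[BH:9]C`

Two bonds have to be made, C7-B9 and C1-H9, and one has to be broken, B9-H9, and you can find all three by following the labels through this reaction: `Cc1ccc(C[C:1]#[CH:7])cc1.C[BH:9]C>>Cc1ccc(C/[CH:1]=[CH:7]/[B:9](C)C)cc1`. As drawn, from left to right, this step is a hydroboration of an alkyne by a free monomeric borane, boron and hydrogen adding to one side over four centres.

What are you looking at on the left? The alkyne `[CH:7]#[C:1]Cc1ccc(C)cc1` has its triple bond between C1 and C7. Which end is which? C7 is the terminal carbon, and it carries one hydrogen of its own. C1 is the inner carbon, and it carries a methylene group. That methylene joins the alkyne to a six-membered benzene ring, and the ring has a methyl group in the para position to the methylene. So the reacting carbons differ in what they bear: a hydrogen on C7, a carbon substituent on C1.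

And the other partner? The borane `C[BH:9]C` is dimethylborane. Its boron, B9, carries two methyl groups and the hydrogen H9, and those three substituents are all it has.

Now follow the atoms across the arrow. Where does boron end up? B9 goes to C7, the terminal carbon, through the new bond C7-B9. Where does the hydrogen go? H9 leaves B9, so B9-H9 breaks, and it lands on C1, the carbon with the methylene group, through the new bond C1-H9. The bond C7-C1 is drawn triple on the left and double on the right.

Look now at the product, `C[B:9](C)/[CH:7]=[CH:1]/Cc1ccc(C)cc1`. You have an alkenylborane, with the dimethylboryl group on C7 and the methylene group on C1. Read the double bond as it is drawn: B9 and the methylene stand trans across it, and the former H9 on C1 stands cis to B9. The two methyl groups are still on boron, and the methyl-bearing benzene ring is still joined through its methylene. Every change in the drawing sits among the four atoms C1, C7, B9 and H9.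

At B3LYP-D3(BJ)/def2-SVP in the gas phase: electronic energies, counted from the complex of the two partners; a bond's progress is the share made of its change in Wiberg bond order between the path's two ends. 5.4 kcal/mol is the barrier, -48.9 kcal/mol the reaction energy. The saddle point has C7-B9 at 1.77 Å (bond order 0.55), C1-H9 at 1.88 Å (bond order 0.11) and B9-H9 at 1.25 Å (bond order 0.77). At the saddle point the three forming and breaking bonds have come 27% of their way on the mean; its class, 92 steps computed alike, has a median of 28%, with eight of ten from 21% to 34%: this step lies inside that span. Halved at the median of their reaction energies, -48.9 kcal/mol, these steps show a median of 26% at the saddle points of the more downhill half and of 29% in the other half: 3 points apart, the more downhill half the less far along, but step by step the tie is weak (a correlation of +0.27 between reaction energy and progress; under +0.50): in this class the two halves do not part clearly; this step is of the more downhill half. Three classes computed alike, in the order of their median reaction energies, each with that median and with the median of how far the bonds have come at its saddle points: this step's class, 92 steps: -48.9 kcal/mol, 28%; a 1,3-dipolar cycloaddition of a nitrile oxide to an alkene, 1,493 steps: -34.6 kcal/mol, 26%; an electrocyclic ring opening of a cyclobutenone to a vinylketene, 709 steps: -1.0 kcal/mol, 59%. A next step of this step's class has 7 points to allow for around the class's median: eight of ten or more of its steps keep within that. At the more reliable ωB97M-V/def2-TZVP the median reaction energy for the 1,3-dipolar cycloaddition of a nitrile oxide to an alkene would be about -45 kcal/mol in place of -34.6 kcal/mol.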